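`C[C:4](C)([N:3]=[C:1]=N)[C:9](N)=O`

C4 is a quaternary carbon that carries two methyl groups, the carboxamide carbon C9 and the nitrogen N3. N3 is doubly bonded to C1, the central carbon of a carbodiimide, and C1 carries only its two nitrogens. The reaction as drawn is `C[C:4](C)([N:3]=[C:1]=N)[C:9](N)=O>>[H]/N=[C:1](\[N:3]=[C:4](C)C)[C:9](N)=O`. The carboxamide group moves from C4 to C1 across N3. One bond forms and one breaks, both at C9: C9-C1 forms and C9-C4 breaks. C4-N3 rises to a double bond, and C1-N3 drops to a single bond.

From the structures one would expect C1 to be strongly electrophilic between its two nitrogens. C4 should tolerate developing positive character, since the lone pair of N3 would deliver the new double bond as C9 left. The forecaster reasoned that C9-C1 would lead, with C9 swinging toward C1 and C9-C4 still intact. Only a bridging C9 should then let C9-C4 lengthen and release. That lag should give a path in two stages through its one transition state. The transition state should lie near the middle of the path, with C9 about equally far from both carbons. The forecaster reasoned that a neutral shift of a carbon group through a bridged arrangement would cost energy even with so good an acceptor at C1.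

Next come the calculation's numbers. The level is B3LYP-D3(BJ)/def2-SVP in the gas phase and the energies are given in electronic energy, unless something else is named; a barrier is counted from the minimum at the reactant end of the path. Here the bond orders are of Wiberg's kind, in the IAO basis. The two bonds at C9 are the ones to watch: at 27% of the stretch of the path in which the bonds change the electronic energy at B3LYP-D3(BJ)/def2-SVP in the gas phase is 53.0 kcal/mol above the minimum at the reactant end of the path, with C9-C1 at 2.29 Å (bond order 0.05), C9-C4 at 1.97 Å (0.70).

Where on this stretch does the transition state lie? The transition state comes at 65% of the stretch of the path in which the bonds change. The blind forecast that the transition state would be central holds: judged by how far the bond changes have come at the transition state, 58% on average (under 40% early, over 60% late), the transition state is central; the per cent of the stretch says where it lies on the way, which is another measure.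

The height of that transition state comes out as a barrier in electronic energy above the minimum at the reactant end of the path at ωB97M-V/def2-TZVP//B3LYP-D3(BJ)/def2-SVP in the gas phase that comes to 88.6 kcal/mol. Beside it stands a barrier in electronic energy above the minimum at the reactant end of the path at B3LYP-D3(BJ)/def2-SVP in the gas phase that comes to 86.1 kcal/mol. The blind forecast of 33.0 kcal/mol for the barrier in electronic energy above the minimum at the reactant end of the path at B3LYP-D3(BJ)/def2-SVP in the gas phase lies 53.1 kcal/mol under the calculated value.

For the bond that forms, C9-C1 is half changed at 68% of the stretch of the path in which the bonds change. For the bond that breaks, C9-C4 is half changed at 52% of that stretch. Concerning the sequence, the blind forecast that C9-C1 would change before C9-C4 along the path has the numbers leaning against it: they put C9-C4 ahead, though not by enough on every measure for a firm call. The forecast that the path would run in two stages does not hold: the path runs in one stage.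

The same two bonds, C9-C1 and C9-C4, then appear once more: at 96% of the stretch of the path in which the bonds change the electronic energy at B3LYP-D3(BJ)/def2-SVP in the gas phase is 61.6 kcal/mol above the minimum at the reactant end of the path, with C9-C1 at 1.74 Å (bond order 0.79), C9-C4 at 2.40 Å (0.02). The point at 96% of that stretch is not the path's end: its energy stands 62.7 kcal/mol above the minimum at the product end of the path. The calculation gives a -1.1 kcal/mol reaction energy in electronic energy between the minima at the two ends of the path at B3LYP-D3(BJ)/def2-SVP in the gas phase.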